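In `COC(=O)[C:1]1=[CH:6][C@H:5]2[C@H](C)[C@@H](C(F)(F)F)[C@@H:8]1[O:2][C:7]2=O>>COC(=O)[C:1]1=[CH:8][C@H](C(F)(F)F)[C@@H](C)[CH:5]=[CH:6]1.O=[C:7]=[O:2]`, what do the breaking of C5-C7 and C8-O2 leave behind, and which bonds are new on the product side?

The step drawn here, read from left to right, is a retro-Diels-Alder loss of carbon dioxide from the bicyclic adduct of a 2-pyrone and an alkene.

Let us start on the left, with the reactant `COC(=O)[C:1]1=[CH:6][C@@H:5]2[C:7](=O)[O:2][C@H:8]1[C@H](C(F)(F)F)[C@H]2C`. It has a ring of six carbon atoms with one double bond in it, and a bridge of two atoms runs across that ring. In the labels, C1 and C6 are the doubly bonded pair. The bridge consists of the oxygen O2 and the carbonyl carbon C7, joined by a single bond, and C7 also bears a second oxygen as its carbonyl oxygen. O2 is attached to the ring at C8, and C7 is attached to the ring at C5.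

C5-C7 and C8-O2 both break in the same step, and these are the two bonds that tie the bridge to the ring. No bond forms between atoms that were apart on the left side. The new bonds on the product side are second bonds between atoms already joined: C5-C6 rises to a double bond, C1-C8 rises to a double bond, and O2-C7 rises to a double bond. C6-C1 drops to a single bond.

The right side holds two molecules. One is `O=[C:7]=[O:2]`, made up of C7, O2 and the carbonyl oxygen of the bridge. The other is `COC(=O)C1=C[C@H](C(F)(F)F)[C@@H](C)C=C1`, a ring of six carbon atoms with two double bonds.

The methyl ester group sits on C1. The trifluoromethyl group stands on the ring carbon bonded to C8, and the methyl group stands on the ring carbon bonded to C5.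

Energies, geometries and harmonic frequencies alike come from B3LYP-D3(BJ)/def2-SVP, gas phase; the two reaction energies told here are taken between the separate, relaxed molecules of the two sides, as the product side's energy less the reactant side's; in this class one molecule becomes two.

A correction of -3.4 kcal/mol leads from this step's reaction energy of -1.2 kcal/mol in electronic energy to -4.6 kcal/mol with zero-point energy.

Every vibration keeps some energy even at absolute zero, its zero-point energy; two molecules made from one have fewer vibrations together than the one had.

Whatever the class, over 8,144 computed steps in which one molecule becomes two, the largest with 24 non-hydrogen atoms, the median correction is -3.8 kcal/mol, four in five from -5.0 kcal/mol to -2.4 kcal/mol; for a step whose class is not counted, that gives: electronic reaction energy less 3.8 kcal/mol, margin 1.4 kcal/mol.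

In this class by itself 384 steps are counted: a median correction of -3.6 kcal/mol, with four in five from -3.8 kcal/mol to -3.1 kcal/mol; this step's own correction lies inside that range.

The reaction energy with zero-point energy of a further step of this class is estimated by its electronic reaction energy less 3.6 kcal/mol, the margin being 0.5 kcal/mol, that range's farthest reach from its median; both margins are on the correction between the two kinds of energy, neither on the level's own error.

On this step the coarser rule gives -5.0 kcal/mol against -4.6 kcal/mol computed: 0.4 kcal/mol apart, inside the coarser rule's margin of 1.4 kcal/mol.

The class's rule on this step: -1.2 kcal/mol less 3.6 kcal/mol gives -4.8 kcal/mol, 0.2 kcal/mol from the computed -4.6 kcal/mol, inside the class's margin of 0.5 kcal/mol; on this step the class's rule is the closer of the two.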